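What sits on or next to the reacting atoms of `C[Si](C)(C)[C:2]1=[CH:9][C@H:1](C)[C:5](=O)[O:4][CH2:7]1`? C2 bears a trimethylsilyl group and C1 bears a methyl group. C5 is the carbonyl carbon, and O4 joins it to the methylene carbon C7.

What has to happen to these atoms? The reaction as drawn is `C[Si](C)(C)[C:2]1=[CH:9][C@H:1](C)[C:5](=O)[O:4][CH2:7]1>>C[Si](C)(C)[C:2](/[CH:9]=[CH:1]\C)=[CH2:7].O=[C:5]=[O:4]`.

As drawn, from left to right, this step is a retro-hetero-Diels-Alder loss of carbon dioxide from a 3,6-dihydro-2-pyranone to a diene.

Two ring bonds must go: C1-C5 breaks and C7-O4 breaks. C1-C9 rises to a double bond, C2-C7 rises to a double bond, O4-C5 rises to a double bond, and C9-C2 drops to a single bond.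

What would all this cost? The forecaster reasoned that the two ring bonds would break in one concerted motion. It reasoned that the cost of breaking them at once would dominate the barrier. The forecaster expected the silyl group on C2 to lower that barrier slightly. The methyl group on C1 should have only a mild effect. And where should the step end? The forecaster reasoned that the second carbon-oxygen pi bond of carbon dioxide would be very strong. It expected that bond and the new carbon-carbon pi bond with its diene conjugation to compensate for the bonds broken. The step should then lean downhill in electronic energy.

A barrier means little until its terms are fixed: unless something else is named, an energy here is an electronic energy at ωB97M-V/def2-TZVP on geometries from B3LYP-D3(BJ)/def2-SVP in the gas phase, and a barrier is counted from the reactant at its lowest located minimum. For this saddle point the calculation finds a barrier in electronic energy above the reactant at its lowest located minimum at ωB97M-V/def2-TZVP//B3LYP-D3(BJ)/def2-SVP in the gas phase that comes to 51.3 kcal/mol.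

The blind forecast of 42.0 kcal/mol for the barrier in electronic energy above the reactant at its lowest located minimum at ωB97M-V/def2-TZVP//B3LYP-D3(BJ)/def2-SVP in the gas phase lies 9.3 kcal/mol under the calculated value.

Is bare electronic energy the right quantity to quote? The zero-point energy is the next thing to ask about, and with it comes a barrier in electronic energy with zero-point energy above the reactant at its lowest located minimum at ωB97M-V/def2-TZVP//B3LYP-D3(BJ)/def2-SVP in the gas phase that comes to 48.6 kcal/mol. The enthalpy shows a barrier in enthalpy above the reactant at its lowest located minimum at ωB97M-V/def2-TZVP//B3LYP-D3(BJ)/def2-SVP in the gas phase that comes to 48.9 kcal/mol.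

The free energy of activation is the difference in free energy between the transition state and the reactant, the quantity that enters the rate of a step.

With harmonic modes, the calculation has a barrier in free energy (harmonic, 1 atm) above the reactant at its lowest located minimum at ωB97M-V/def2-TZVP//B3LYP-D3(BJ)/def2-SVP in the gas phase that comes to 48.5 kcal/mol. What does the treatment of the low modes do? Its answer is a barrier in free energy (low modes after Grimme, 1 atm) above the reactant at its lowest located minimum at ωB97M-V/def2-TZVP//B3LYP-D3(BJ)/def2-SVP in the gas phase that comes to 48.4 kcal/mol. And the standard state? The harmonic count then shows a barrier in free energy (harmonic, 1 M) above the reactant at its lowest located minimum at ωB97M-V/def2-TZVP//B3LYP-D3(BJ)/def2-SVP in the gas phase that comes to 48.5 kcal/mol, and the count with treated low modes shows a barrier in free energy (low modes after Grimme, 1 M) above the reactant at its lowest located minimum at ωB97M-V/def2-TZVP//B3LYP-D3(BJ)/def2-SVP in the gas phase that comes to 48.4 kcal/mol.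

From where is the count made? The path offers a starting point of its own, and that zero gives a barrier in electronic energy above the minimum at the reactant end of the path at ωB97M-V/def2-TZVP//B3LYP-D3(BJ)/def2-SVP in the gas phase that comes to 51.3 kcal/mol.

Where does the step lead?

The path shows a -0.2 kcal/mol reaction energy in electronic energy between the minima at the two ends of the path at B3LYP-D3(BJ)/def2-SVP in the gas phase.

The path has a 1.3 kcal/mol reaction energy in electronic energy between the minima at the two ends of the path at ωB97M-V/def2-TZVP//B3LYP-D3(BJ)/def2-SVP in the gas phase.

The products give a 4.3 kcal/mol reaction energy in electronic energy between the separate, relaxed molecules of the two sides at ωB97M-V/def2-TZVP//B3LYP-D3(BJ)/def2-SVP in the gas phase.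

The blind forecast of -6.0 kcal/mol for the reaction energy in electronic energy between the separate, relaxed molecules of the two sides at ωB97M-V/def2-TZVP//B3LYP-D3(BJ)/def2-SVP in the gas phase lies 10.3 kcal/mol under the calculated value.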